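On seeing `C=CC[N+:2](=[CH2:6])[O-:1].CC(C)(C)[C:4]#[CH:8]>>C=CC[N:2]1[CH2:6][C:4](C(C)(C)C)=[CH:8][O:1]1`, the forecaster thought of the two ends of the nitrone reaching across to the two carbons of the triple bond. The step drawn here, read from left to right, is a 1,3-dipolar cycloaddition of a nitrone to an alkyne. Partner A is `C=CC[N+:2](=[CH2:6])[O-:1]`, which bears O1, N2 and C6, and partner B is `[CH:8]#[C:4]C(C)(C)C`, which bears C4 and C8. In partner A, N2 carries a formal positive charge, an allyl group, a double bond to C6 and a single bond to O1, which carries a formal negative charge. In partner B, a triple bond joins C4, which bears the tert-butyl group, to C8, which bears the terminal hydrogen. Two bonds form, C6-C4 and O1-C8, and the product holds a five-membered ring of N2, C6, C4, C8 and O1. In that ring C6-N2 drops to a single bond, and C4 and C8 are drawn with a double bond between them.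

The forecaster reasoned that C6 would be the more reactive end of the dipole, with the larger orbital coefficient. It reasoned that the tert-butyl group would polarise the alkyne only weakly, so that the two forming bonds should differ in length to a moderate degree. The forecaster expected C6-C4 to be the shorter of the two at the transition state and O1-C8 to be the longer. The forecaster thought that the tert-butyl group on C4 would stretch C6-C4 slightly. For the height of the barrier, the forecaster argued that the linear triple bond would have to bend strongly. It reasoned that carbons of this kind should resist bending, and it judged that this bending should weigh on the barrier. The forecaster pictured two long forming bonds and a dipole still close to its starting form. It concluded that the transition state would be early.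

The optimised saddle point has C6-C4 at 2.23 Å at the transition state. The forecast of 2.20 Å for C6-C4 is 0.03 Å shorter than the calculated value and counts as a hit. Across the oxygen end the calculation places O1-C8 at 2.12 Å. As for that distance, the forecast of 2.40 Å for O1-C8 is 0.28 Å longer than the calculated value. The guess that C6-C4 would be the shorter of the two forming bonds does not hold. The closed ring has C6-C4 at 1.52 Å at the product end of the path and O1-C8 at 1.37 Å.

The next question is how much bonding these distances carry. The charges are IAO charges and the bond orders are of Wiberg's kind, in the IAO basis, at B3LYP-D3(BJ)/def2-SVP. The two new contacts show a C6-C4 bond order of 0.33 at the transition state and an O1-C8 bond order of 0.32. The bonds already present in the reactants stand at a C6-N2 bond order of 1.40, a C4-C8 bond order of 2.51 and an N2-O1 bond order of 1.23. C6-C4 has made 33% of its change in bond order, and O1-C8 has made 29% of its change in bond order. The two forming bonds have made 31% of their change in bond order on average. C6-C4 and O1-C8 are about equally far along at the transition state. Regarding the position of the saddle point on the path, the blind forecast that the transition state would be early holds: the saddle point is early. Along the path the bonds change in one stage.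

Charge comes next, atom by atom. The carbon end of the nitrone has -0.26 e on C6 at the reactant end of the path and -0.20 e on C6 at the transition state. Its oxygen has -0.51 e on O1 at the reactant end of the path and -0.43 e on O1 at the transition state. The substituted alkyne carbon has -0.05 e on C4 at the reactant end of the path and -0.10 e on C4 at the transition state. The terminal alkyne carbon has -0.25 e on C8 at the reactant end of the path and -0.18 e on C8 at the transition state. Partner A has given up 0.03 e of charge at the transition state, and partner B has taken up 0.03 e of charge at the transition state. The orbitals offer a second view of the two partners. Partner A has the HOMO of partner A at -6.1 eV at B3LYP-D3(BJ)/def2-SVP and the LUMO of partner A at -0.7 eV at B3LYP-D3(BJ)/def2-SVP. Partner B has the HOMO of partner B at -7.3 eV at B3LYP-D3(BJ)/def2-SVP and the LUMO of partner B at 1.3 eV at B3LYP-D3(BJ)/def2-SVP. The gap from the HOMO of partner A to the LUMO of partner B at B3LYP-D3(BJ)/def2-SVP, 7.4 eV, is larger than the gap from the HOMO of partner B to the LUMO of partner A at B3LYP-D3(BJ)/def2-SVP, 6.6 eV.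

That leaves the energies. For these, unless the sentence names something else, read every energy as electronic energy at PBE0-D3(BJ)/def2-TZVP on geometries from B3LYP-D3(BJ)/def2-SVP in the gas phase and every barrier as measured from the separated molecules. The step as a whole comes with a reaction energy of -51.5 kcal/mol at PBE0-D3(BJ)/def2-TZVP//B3LYP-D3(BJ)/def2-SVP in the gas phase, in electronic energy, between the separate, relaxed molecules of the two sides. Reaching the saddle point means bending both partners, and the electronic distortion energy of partner A at B3LYP-D3(BJ)/def2-SVP in the gas phase, 12.6 kcal/mol, is larger than that of partner B, 11.4 kcal/mol. Against that cost stands an electronic interaction energy of -15.2 kcal/mol between the two distorted partners at the transition state at B3LYP-D3(BJ)/def2-SVP in the gas phase. The 12.6 kcal/mol of electronic energy to distort partner A, the 11.4 kcal/mol of electronic energy to distort partner B and the electronic interaction energy of -15.2 kcal/mol between them add up to the barrier of 8.8 kcal/mol in electronic energy above the separated molecules at B3LYP-D3(BJ)/def2-SVP in the gas phase. The climb to the saddle point comes out as a barrier of 11.3 kcal/mol at PBE0-D3(BJ)/def2-TZVP//B3LYP-D3(BJ)/def2-SVP in the gas phase, in electronic energy, above the separated molecules. The blind forecast of 19.0 kcal/mol for the barrier in electronic energy above the separated molecules at PBE0-D3(BJ)/def2-TZVP//B3LYP-D3(BJ)/def2-SVP in the gas phase lies 7.7 kcal/mol over the calculated value.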